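`O=[S@@:8](c1ccc(F)cc1)[O:1][CH2:5][C:9](Cl)=[CH2:2]`

The question is how high the barrier of this step stands and which choices change the number quoted for it. The bond to be made is C2-S8 and the bond to be broken is C5-O1, in the reaction `O=[S@@:8](c1ccc(F)cc1)[O:1][CH2:5][C:9](Cl)=[CH2:2]>>O=[S:8](c1ccc(F)cc1)([CH2:2][C:9](Cl)=[CH2:5])=[O:1]`. As drawn, from left to right, this step is a [2,3] rearrangement of an allyl sulfinate to an allyl sulfone. In the reactant S8 carries the fluorophenyl ring, a doubly bonded oxygen and O1; O1 is joined to C5, C5 to C9, and C9 bears the chlorine and the double bond to C2. In the product C2 is bonded to S8, C2-C9 drops to a single bond, C9-C5 rises to a double bond, and O1-S8 rises to a double bond. The reacting atoms S8, O1, C5, C9 and C2 form a ring of five atoms at the transition state. How high does that saddle point lie above the reactant, how far does the figure move from one kind of energy to the next, and how far from one level of theory to another?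

What follows is electronic energy at ωB97M-V/def2-TZVP on geometries from B3LYP-D3(BJ)/def2-SVP in the gas phase, with each barrier counted from the reactant at its lowest located minimum, wherever nothing else is named. The step then faces a barrier of 40.7 kcal/mol in electronic energy above the reactant at its lowest located minimum at ωB97M-V/def2-TZVP//B3LYP-D3(BJ)/def2-SVP in the gas phase. With zero-point energy included, the same step shows a barrier of 39.4 kcal/mol in electronic energy with zero-point energy above the reactant at its lowest located minimum at ωB97M-V/def2-TZVP//B3LYP-D3(BJ)/def2-SVP in the gas phase. For comparison, at B3LYP-D3(BJ)/def2-SVP in the gas phase, electronic energy with zero-point energy in place of electronic energy lowers the barrier, counted from the reactant at its lowest located minimum, by 1.3 kcal/mol. Enthalpy is the next kind, and the calculation assigns the step a barrier of 39.2 kcal/mol in enthalpy above the reactant at its lowest located minimum at ωB97M-V/def2-TZVP//B3LYP-D3(BJ)/def2-SVP in the gas phase. Beside it, at B3LYP-D3(BJ)/def2-SVP in the gas phase, enthalpy in place of electronic energy lowers the barrier, counted from the reactant at its lowest located minimum, by 1.5 kcal/mol. With harmonic modes the step has a barrier of 40.0 kcal/mol in free energy (harmonic, 1 atm) above the reactant at its lowest located minimum at ωB97M-V/def2-TZVP//B3LYP-D3(BJ)/def2-SVP in the gas phase. Here too, at B3LYP-D3(BJ)/def2-SVP in the gas phase, free energy (harmonic, 1 atm) in place of electronic energy moves the barrier, counted from the reactant at its lowest located minimum, by 0.7 kcal/mol: the two values count as about the same. Treating the low modes after Grimme gives the step a barrier of 39.7 kcal/mol in free energy (low modes after Grimme, 1 atm) above the reactant at its lowest located minimum at ωB97M-V/def2-TZVP//B3LYP-D3(BJ)/def2-SVP in the gas phase. The standard state of a free energy for a dissolved species is the fixed reference concentration at which that species is counted. Moving to that state, the harmonic treatment gives the step a barrier of 40.0 kcal/mol in free energy (harmonic, 1 M) above the reactant at its lowest located minimum at ωB97M-V/def2-TZVP//B3LYP-D3(BJ)/def2-SVP in the gas phase. The low modes after Grimme on that state give the step a barrier of 39.7 kcal/mol in free energy (low modes after Grimme, 1 M) above the reactant at its lowest located minimum at ωB97M-V/def2-TZVP//B3LYP-D3(BJ)/def2-SVP in the gas phase. Likewise, at B3LYP-D3(BJ)/def2-SVP in the gas phase, free energy (low modes after Grimme, 1 M) in place of electronic energy moves the barrier, counted from the reactant at its lowest located minimum, by 1.0 kcal/mol: the two values count as about the same.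

The level of theory is the last choice here, and the structures stay as they are. Keeping the structures of the saddle point and of the minima on both sides as B3LYP-D3(BJ)/def2-SVP gave them, the barrier in electronic energy above the reactant at its lowest located minimum in the gas phase is 40.4 kcal/mol at B3LYP-D3(BJ)/def2-SVP, 36.2 kcal/mol at B3LYP/6-31G(d), 41.9 kcal/mol at PBE0-D3(BJ)/def2-SVP, 44.1 kcal/mol at ωB97X-D/6-311+G(d,p) and 40.7 kcal/mol at ωB97M-V/def2-TZVP. Taken one at a time, with B3LYP-D3(BJ)/def2-SVP as the reference, B3LYP/6-31G(d)//B3LYP-D3(BJ)/def2-SVP gives a barrier, counted from the reactant at its lowest located minimum, that is 4.2 kcal/mol lower, in electronic energy in the gas phase. Next, with B3LYP-D3(BJ)/def2-SVP as the reference, PBE0-D3(BJ)/def2-SVP//B3LYP-D3(BJ)/def2-SVP gives a barrier, counted from the reactant at its lowest located minimum, that is 1.5 kcal/mol higher, in electronic energy in the gas phase. Then, with B3LYP-D3(BJ)/def2-SVP as the reference, ωB97X-D/6-311+G(d,p)//B3LYP-D3(BJ)/def2-SVP gives a barrier, counted from the reactant at its lowest located minimum, that is 3.7 kcal/mol higher, in electronic energy in the gas phase.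

Where does the step lead? The step has a -11.2 kcal/mol reaction energy in electronic energy between the minima at the two ends of the path at ωB97M-V/def2-TZVP//B3LYP-D3(BJ)/def2-SVP in the gas phase. The path also carries a 2.6 kcal/mol reaction energy in electronic energy between the minima at the two ends of the path at B3LYP-D3(BJ)/def2-SVP in the gas phase.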